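`CCNC(=O)Nc1cc2c(-c3ccnc(C)c3)ccc(COC(=O)N3CC[N:9](C)CC3)c2cn1.C[CH2:6][Br:5]`

What does it cost to put an ethyl group on the substrate's nitrogen N9? Let us write the step on the board: `CCNC(=O)Nc1cc2c(-c3ccnc(C)c3)ccc(COC(=O)N3CC[N:9](C)CC3)c2cn1.C[CH2:6][Br:5]>>CCNC(=O)Nc1cc2c(-c3ccnc(C)c3)ccc(COC(=O)N3CC[N+:9](C)([CH2:6]C)CC3)c2cn1.[Br-:5]`. As drawn, from left to right, this step is a displacement of halide from an alkyl halide by a tertiary amine.

We read the bonds off the drawing. The new bond is N9-C6, and the bond that is lost is C6-Br5. Both of them share the carbon C6. The urea group, the fused ring system and the methylated pyridine ring are drawn unchanged on both sides, and we can leave them aside for now.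

What sits on the reacting atoms? N9 carries a methyl group and two ring methylene carbons. C6 carries a methyl group, two hydrogens and the bromine. In the product N9 has four carbon neighbours and a formal positive charge, and the bromine has left as bromide.

That gives us three questions for the board. How long are the two bonds at the transition state? How far has each of them changed there? And which partner supplies the electrons?

We take the reactant picture for reference: the bromoethane has C6-Br5 measuring 1.96 Å at the reactant end of the path. The saddle point shows 2.05 Å for N9-C6 and 2.51 Å for C6-Br5 at the transition state. In the product we find N9-C6 measuring 1.52 Å at the product end of the path.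

For the next numbers, charges are GFN2-xTB charges and bond orders are Wiberg bond orders from GFN2-xTB, on the potential's geometries. We write down an N9-C6 bond order of 0.31 at the transition state next to a C6-Br5 bond order of 0.55.

Now the electrons. The substrate has given up charge at the transition state, and the bromoethane has taken up charge at the transition state.

That leaves the energy, and here the level is OrbMol v2 in the gas phase, the energies are given in electronic energy and a barrier is counted from the complex of the two partners, unless something else is named. No DFT was run here: OrbMol v2 is a neural network potential fitted to ωB97M-V/def2-TZVPD data; only one starting conformer was followed.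

Putting the ethyl group on N9 comes with a 28.5 kcal/mol barrier.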